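The diene `[CH2:3]=[CH:4][C:1](=[CH2:8])C(F)(F)F` carries a trifluoromethyl group on C1, one of its two inner carbons; the other inner carbon, C4, bears only hydrogen, and both ends, C3 and C8, are methylene groups. In the alkene `CO/[CH:7]=[CH:6]/[N+](=O)[O-]` the methoxy group sits on C7 and the nitro group on C6, on opposite sides of the double bond. As drawn, C3-C7 forms and C8-C6 forms, and a cyclohexene results, `CO[C@@H:7]1[CH2:3][CH:4]=[C:1](C(F)(F)F)[CH2:8][C@H:6]1[N+](=O)[O-]`. C4-C1 rises to a double bond, while C3-C4, C1-C8 and C7-C6 each drop to a single bond. At the transition state the reacting atoms form a ring of six atoms, in the exo arrangement.

The forecaster reasoned that both partners are short of electron density, the diene through its trifluoromethyl group and the alkene through its nitro group. It reasoned that the methoxy group would feed density back into the alkene and that this should push the barrier up further. For the reaction energy the forecaster expected a strong release from the exchange of two pi bonds for two sigma bonds. It thought that the lost conjugation of the alkene would temper this release.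

A convention is needed for what comes next: what follows is electronic energy at ωB97M-V/def2-TZVP on geometries from B3LYP-D3(BJ)/def2-SVP in the gas phase wherever nothing else is named, with each barrier counted from the separated molecules. For the climb to the saddle point the calculation finds a 20.9 kcal/mol barrier in electronic energy above the separated molecules at ωB97M-V/def2-TZVP//B3LYP-D3(BJ)/def2-SVP in the gas phase. The blind forecast of 24.0 kcal/mol for the barrier in electronic energy above the separated molecules at ωB97M-V/def2-TZVP//B3LYP-D3(BJ)/def2-SVP in the gas phase came out 3.1 kcal/mol too high. The ring closure as a whole comes with a reaction energy of -47.5 kcal/mol in electronic energy between the separate, relaxed molecules of the two sides at ωB97M-V/def2-TZVP//B3LYP-D3(BJ)/def2-SVP in the gas phase. On that quantity, the blind forecast of -35.0 kcal/mol for the reaction energy in electronic energy between the separate, relaxed molecules of the two sides at ωB97M-V/def2-TZVP//B3LYP-D3(BJ)/def2-SVP in the gas phase came out 12.5 kcal/mol too high.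

The starting point of the count is the next thing to vary. The two partners form a complex, and from there the same saddle point stands at a 26.6 kcal/mol barrier in electronic energy above the complex of the two partners at ωB97M-V/def2-TZVP//B3LYP-D3(BJ)/def2-SVP in the gas phase. At the level of the geometries, counted from the complex of the two partners the barrier in electronic energy at B3LYP-D3(BJ)/def2-SVP in the gas phase is 8.3 kcal/mol higher than counted from the separated molecules. Keep basis-set superposition in mind: with a double-zeta basis, partners that sit close use each other's basis functions, so the complex and the saddle point both come out a few kcal/mol too low relative to the separated molecules.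

The level of theory can be varied on unchanged structures: keeping the structures of the saddle point and of the minima on both sides as B3LYP-D3(BJ)/def2-SVP gave them, the barrier in electronic energy above the separated molecules in the gas phase is 12.9 kcal/mol at B3LYP-D3(BJ)/def2-SVP, 20.3 kcal/mol at M06-2X/def2-TZVP, 22.0 kcal/mol at ωB97X-D/def2-TZVP and 20.9 kcal/mol at ωB97M-V/def2-TZVP. Against the geometry's own level, in electronic energy in the gas phase, the change from B3LYP-D3(BJ)/def2-SVP to M06-2X/def2-TZVP//B3LYP-D3(BJ)/def2-SVP raises the barrier, counted from the separated molecules, by 7.4 kcal/mol. Likewise, in electronic energy in the gas phase, the change from B3LYP-D3(BJ)/def2-SVP to ωB97X-D/def2-TZVP//B3LYP-D3(BJ)/def2-SVP raises the barrier, counted from the separated molecules, by 9.1 kcal/mol.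

The medium comes at the end. For toluene, going from the gas phase to a conductor-like polarizable continuum model of toluene at B3LYP-D3(BJ)/def2-SVP, in electronic energy, raises the barrier, counted from the separated molecules, by 1.1 kcal/mol. With the other model of that solvent, going from the gas phase to the SMD (solvation model based on density) continuum model of toluene at B3LYP-D3(BJ)/def2-SVP, in electronic energy, moves the barrier, counted from the separated molecules, by 0.9 kcal/mol, which counts as about the same. For acetonitrile, going from the gas phase to a conductor-like polarizable continuum model of acetonitrile at B3LYP-D3(BJ)/def2-SVP, in electronic energy, raises the barrier, counted from the separated molecules, by 2.1 kcal/mol.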